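The question is how high the barrier stands in the step `C[C@@H:9]1[CH:8]=[C:7](c2ccncc2)[CH2:1][N:3]=[N:5]1>>C/[CH:9]=[CH:8]/[C:7](c1ccncc1)=[CH2:1].[N:3]#[N:5]`, and what its transition state looks like. The forecaster could see the structures, the bonds that change, the level and the medium; it could see no number of the calculation. As drawn, from left to right, this step is a retro-Diels-Alder loss of dinitrogen from a 3,6-dihydropyridazine to a diene.

The reactant is drawn as a six-membered ring. In that ring N3 and N5 are joined by a double bond, and C8 and C7 by another. C9 carries the methyl group and is bonded to N5, C1 is a methylene bonded to N3, and C7 carries the pyridyl ring. The bonds C9-N5 and C1-N3 break. C9-C8 and C7-C1 rise to double bonds, N3-N5 rises to a triple bond, and C8-C7 drops to a single bond. The products are the diene `C=C(/C=C/C)c1ccncc1` and dinitrogen, `N#N`.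

The forecaster reasoned that freeing very stable dinitrogen and a conjugated diene would make the step strongly downhill. It expected an early transition state that would still look like the reactant. The forecaster judged that the two breaking bonds would stretch unequally. It reasoned that a secondary allylic carbon such as C9 would carry developing radical or positive character better than the plain methylene C1. Therefore the forecaster expected C9-N5 to be longer than C1-N3 at the transition state. For the barrier, the forecaster reasoned that dinitrogen should leave this kind of ring easily. It thought the gain of conjugation through the pyridyl ring would help.

The calculation takes over here. The saddle point it locates has a single imaginary frequency of 518i cm-1, and along the path the bonds change in one stage. C9-N5 makes up 50% of the stretching of the two breaking bonds in the imaginary mode, and C1-N3 makes up 50% of the stretching of the two breaking bonds in the imaginary mode.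

Next come the distances. The ring starts with a C9-N5 distance of 1.51 Å at the reactant end of the path and a C1-N3 distance of 1.50 Å. The optimised saddle point has a C9-N5 distance of 1.87 Å at the transition state. The forecast of 2.24 Å for C9-N5 is 0.37 Å longer than the calculated value. The second breaking bond comes with a C1-N3 distance of 1.79 Å. The forecast of 2.02 Å for C1-N3 is 0.23 Å longer than the calculated value.

How far have the bonds come? Charges are IAO charges and bond orders are Wiberg bond orders in the IAO basis, at B3LYP-D3(BJ)/def2-SVP. The two breaking bonds show a C9-N5 bond order of 0.55 at the transition state and a C1-N3 bond order of 0.62. The carbon chain shows a C9-C8 bond order of 1.29, a C7-C1 bond order of 1.23 and a C8-C7 bond order of 1.51. The departing nitrogen pair shows an N3-N5 bond order of 2.35. C9-N5 stands at 41% of its change in bond order, and C1-N3 stands at 35% of its change in bond order. On average the two breaking bonds stand at 38% of their change in bond order. On the position of the saddle point along the path, the blind forecast that the transition state would be early holds: the saddle point is early.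

What remains is the energy of the step. What follows is free energy (harmonic, 1 atm) at PBE0-D3(BJ)/def2-TZVP on geometries from B3LYP-D3(BJ)/def2-SVP in the gas phase wherever nothing else is named, with each barrier counted from the minimum at the reactant end of the path. The step carries a -36.1 kcal/mol reaction energy in free energy (harmonic, 1 atm) between the minima at the two ends of the path at PBE0-D3(BJ)/def2-TZVP//B3LYP-D3(BJ)/def2-SVP in the gas phase. Continuum media enter next. Going from the gas phase to the SMD (solvation model based on density) continuum model of toluene at B3LYP-D3(BJ)/def2-SVP, in electronic energy, raises the barrier, counted from the reactant at its lowest located minimum, by 1.4 kcal/mol. Going from the gas phase to the SMD (solvation model based on density) continuum model of acetonitrile at B3LYP-D3(BJ)/def2-SVP, in electronic energy, raises the barrier, counted from the reactant at its lowest located minimum, by 2.6 kcal/mol. Across the functionals, the barrier in free energy (harmonic, 1 atm) above the minimum at the reactant end of the path in the gas phase, always with the saddle point and the minima on both sides as optimised at B3LYP-D3(BJ)/def2-SVP, comes to 7.3 kcal/mol at B3LYP-D3(BJ)/def2-SVP, 6.5 kcal/mol at B3LYP-D3(BJ)/6-31G(d), 10.5 kcal/mol at ωB97M-V/def2-TZVP, 11.2 kcal/mol at ωB97X-D/6-311+G(d,p) and 9.7 kcal/mol at PBE0-D3(BJ)/def2-TZVP. The blind forecast of 24.0 kcal/mol for the barrier in free energy (harmonic, 1 atm) above the minimum at the reactant end of the path at PBE0-D3(BJ)/def2-TZVP//B3LYP-D3(BJ)/def2-SVP in the gas phase lies 14.3 kcal/mol over the calculated value. For steps of this kind the more reliable ωB97M-V/def2-TZVP puts the reaction energy about 9 kcal/mol lower than PBE0-D3(BJ)/def2-TZVP does, which would make it about -45 kcal/mol in free energy for this step.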